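`C/[N+:3]([CH2-:5])=[CH:1]/C#N.C/[CH:2]=[CH:9]/[N+](=O)[O-]>>C[N:3]1[CH2:5][C@H:9]([N+](=O)[O-])[C@@H:2](C)[C@H:1]1C#N`

`C/[N+:3]([CH2-:5])=[CH:1]/C#N.C/[CH:2]=[CH:9]/C=O>>C[N:3]1[CH2:5][C@@H:9](C=O)[C@H:2](C)[C@@H:1]1C#N`

The pair shown is made of two reactions of a single class: from left to right as drawn, a 1,3-dipolar cycloaddition of an azomethine ylide to an alkene each time.

One change between the two drawings: C9 carries a nitro group in the nitro member and a formyl group in the formyl member. Left-hand side, both members: two separate molecules. The first is the azomethine ylide, with N3 positive and bonded to a methyl group, to the negative methylene end C5, and by a double bond to C1, which bears the cyano group. The second is the alkene, with a methyl group on C2 and the changed group on C9. Right-hand side, both members: one molecule with a five-membered ring. Going round, that ring reads N3, C5, C9, C2, C1. New bonds to note: C1-C2 and C5-C9. C2-C9 drops to a single bond. The carbon-nitrogen double bond at C1 is gone as well, leaving a single bond there, and N3 and C5 have lost their formal charges. Now the changed group: on the left it sits on C9, an alkene carbon. On the right it sits on C9 again, now a ring carbon. So in both members it sits directly on an atom whose bonds change, and that atom is one end of the new bond C5-C9.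

Reactants and products keep their gas-phase structures, and the solvent model is applied to these in a single-point calculation; for both members the reaction energy is taken between the separate, relaxed molecules of the two sides, right-hand side less left-hand side; lower means further towards the negative; at 1.0 kcal/mol or less apart, two reaction energies are too close to call; what is compared throughout is the electronic reaction energy at B3LYP-D3(BJ)/def2-SVP.

In the gas phase the reaction energy of the nitro member is -57.3 kcal/mol and that of the formyl member -52.1 kcal/mol; the difference comes to 5.2 kcal/mol, and the lower value belongs to the nitro member.

The nitro member's reaction energy in a conductor-like polarizable continuum model of acetonitrile amounts to -51.0 kcal/mol, the formyl member's to -46.3 kcal/mol; the two differ by 4.7 kcal/mol, with the nitro member the lower.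

Run the formyl member's reaction forwards and the nitro member's backwards, on paper: the energy of that exchange is the formyl member's reaction energy less the nitro member's.

As the medium changes, the nitro member's reaction energy shifts by +6.3 kcal/mol, the formyl member's by +5.8 kcal/mol; that takes the difference from +5.2 kcal/mol to +4.7 kcal/mol: a change of 0.5 kcal/mol.

For this class the count runs over 381 pairs, which draw on 354 reactions: by size, reaction energies shift by 4.3 kcal/mol in the median and differences change by 0.5 kcal/mol; eight in ten differences change by no more than 1.0 kcal/mol; a lower member can be named in the gas phase in 298 pairs: in the conductor-like model of acetonitrile the same member is lower in 280, the other in none, and the call is too close in 18; this pair is part of that count.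

For a pair of the class that was not counted, the difference in the gas phase is kept as the estimate in the conductor-like model of acetonitrile, with 1.0 kcal/mol either way covering eight cases out of ten; the lower member stays the lower in 280 of 298 pairs that can be ranked; the 0.5 kcal/mol of a difference compares with 4.3 kcal/mol for a reaction energy on its own: at least double; whether the continuum model is right in itself, these counts do not say.

Held against that rule, this pair's difference changes by 0.5 kcal/mol, within the rule's 1.0 kcal/mol; in the gas phase as in the conductor-like model of acetonitrile, the lower reaction energy belongs to the nitro member.

How often such an estimate holds was counted on some computed cases of the class; for further cases it may hold less often.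

On the same geometries the more reliable ωB97M-V/def2-TZVP gives gas-phase reaction energies of -64.2 kcal/mol for the nitro member and -60.0 kcal/mol for the formyl member.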